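`C1CC1C[O:5][CH2:6][CH3:9]`

Start with the bonds that have to be made and broken, C9-H6, C6-H6 and C9-C6, in this reaction: `C1CC1C[O:5][CH2:6][CH3:9]>>C1CC1C[O+:5]=[CH-:6].[CH4:9]`. A class means here the same pattern of bonds that form, break or change their order, between the same elements; its members are steps of two public data sets, computed anew.

What is the starting molecule? It is an ether, `[CH3:9][CH2:6][O:5]CC1CC1`, with two different groups on O5: an ethyl group on one side and a cyclopropylmethyl group on the other. The ethyl group carries the reacting carbons. Its methylene carbon is C6, bonded to O5, to C9 and to two hydrogens, of which H6 is the one that moves. Its methyl carbon is C9, bonded to C6 and to three hydrogens of its own. And the cyclopropylmethyl group? Its three-membered ring and its methylene carbon carry no labels, and no bond among them changes in this step.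

Which way does each bond go? C6-H6 breaks, C9-C6 breaks, and C9-H6 forms. Both bonds that break sit at C6, and the new bond joins the two atoms that C6 gives up. At the saddle point, three of the four named atoms, C6, H6 and C9, form a ring, and C6-O5 lies outside it. C6-O5 rises to a double bond.

How many molecules come out? Two. One is methane, `[CH4:9]`, with H6 as the fourth hydrogen on C9. The other is `[CH-:6]=[O+:5]CC1CC1`: C6 now bears one hydrogen and a formal negative charge, and O5 bears a formal positive charge.

Geometries from B3LYP-D3(BJ)/def2-SVP; on them electronic energies in the gas phase, barriers from the minimum at the reactant end of the path. 82.6 kcal/mol at B3LYP/def2-SVP, 83.5 kcal/mol at B3LYP-D3(BJ)/def2-SVP: this step's barrier moves by +0.9 kcal/mol between the two. The class's own record, 223 steps computed alike: a median move of -0.3 kcal/mol, eight of ten from -0.6 kcal/mol to +0.2 kcal/mol: this step lies over the upper end of that span. The class's median move, -0.3 kcal/mol, is small: what counts on a next step of this class computed alike is the allowance: the barrier at B3LYP/def2-SVP with the median added came within 0.5 kcal/mol of the barrier at B3LYP-D3(BJ)/def2-SVP in eight of ten or more of these steps. This step's own sum, 82.3 kcal/mol, misses its barrier at B3LYP-D3(BJ)/def2-SVP by 1.2 kcal/mol: more than the allowance; with nothing added the two barriers lie 0.9 kcal/mol apart; this step is itself among the 223 steps counted.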